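How far is the barrier of a step like this one corrected, and what margin do I keep on a further one?

The bonds change in a ring of four atoms at the saddle point, and the reaction that holds this ring is drawn as `C/[N:6]=[C:7](C)/[CH:8]=[CH:4]\O>>C[N:6]1[C@@H:4](O)[CH:8]=[C:7]1C`. In this step a carbon-nitrogen bond forms, a carbon-carbon single bond becomes a double bond, a carbon-carbon double bond becomes a single bond and a carbon-nitrogen double bond becomes a single bond; the steps of its class, steps that start from one molecule, taken from a public data set and computed anew, all share this pattern of bonds between the same elements. The sorting looks at the changing bonds and at which of them share an atom, at nothing beyond in the molecule; the members hold up to 9 non-hydrogen atoms.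

Read the reactant as an open chain. N6 carries a methyl group and is joined by a double bond to C7. C7 carries a second methyl group and is joined by a single bond to C8. C8 bears one hydrogen and is joined by a double bond to C4, the other end of the chain, where a hydroxyl group and one hydrogen sit.

The new bond C4-N6 forms between the two chain ends. C4-C8 drops to a single bond, C7-N6 drops to a single bond, and C7-C8 rises to a double bond.

The product is a four-membered ring. N6 now has three single bonds, to its methyl group, C4 and C7. C4 is a stereocentre that bears the hydroxyl group and one hydrogen, and the one double bond of the ring lies between C7 and C8.

Measured from the minimum at the reactant end of the path, the two barriers share one level, B3LYP-D3(BJ)/def2-SVP in the gas phase, which also gave geometries and harmonic frequencies; in this class one molecule passes through the saddle point. At absolute zero the vibrations still hold energy, the zero-point energy; its change up to the saddle point corrects the electronic barrier. For this step the calculation gives 59.6 kcal/mol in electronic energy and 58.4 kcal/mol with zero-point energy: its correction is -1.2 kcal/mol. Over 212 counted steps of the class: a median correction of -1.3 kcal/mol, -2.0 kcal/mol to -0.8 kcal/mol for four in five; this step's correction lies inside that range. To estimate a further step of this class, take 1.3 kcal/mol off its electronic barrier and expect to be within 0.7 kcal/mol, as for at least four in five counted steps. For this step the median correction gives 58.3 kcal/mol, the computed barrier 58.4 kcal/mol: a gap of 0.1 kcal/mol, inside the margin.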